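Two bonds have to be made in `O=C1CC/[N+:2](=[CH:4]\C2CC2)[N-:5]1.C[CH:3]=[O:7]>>C[C@@H:3]1[C@@H:4](C2CC2)[N:2]2CCC(=O)[N:5]2[O:7]1`: C4-C3 forms and N5-O7 forms. Across the same arrow, C4-N2 drops to a single bond and C3-O7 drops to a single bond. On the left, N2 carries the formal positive charge and is double-bonded to C4, which bears the cyclopropyl group, while N5 carries the formal negative charge and is bonded to N2 and to the ring's carbonyl carbon. The partner brings C3, which bears a methyl group, double-bonded to O7. On the right, a new ring runs through C3, C4, N2, N5 and O7.

The step drawn here, read from left to right, is a 1,3-dipolar cycloaddition of an azomethine imine to a carbonyl group. This way round is one of two ways in which these two partners could add; calculation alone does not settle which way such partners take in an experiment.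

The saddle point between these ends is the exo one. How high is it, and what becomes of that height when the kind of energy, the level of theory or the medium changes?

Start with the bare height. The level is ωB97M-V/def2-TZVP//B3LYP-D3(BJ)/def2-SVP in the gas phase, the energies are given in electronic energy and a barrier is counted from the separated molecules, unless something else is named. For the exo saddle point the calculation finds a barrier that comes to 20.3 kcal/mol in electronic energy above the separated molecules at ωB97M-V/def2-TZVP//B3LYP-D3(BJ)/def2-SVP in the gas phase.

What happens once the vibrations enter? Zero-point energy brings a barrier that comes to 22.6 kcal/mol in electronic energy with zero-point energy above the separated molecules at ωB97M-V/def2-TZVP//B3LYP-D3(BJ)/def2-SVP in the gas phase. The barrier, counted from the separated molecules, rises by 2.3 kcal/mol when electronic energy with zero-point energy takes the place of electronic energy at B3LYP-D3(BJ)/def2-SVP in the gas phase. Enthalpy is the next kind, and the step has a barrier that comes to 21.4 kcal/mol in enthalpy above the separated molecules at ωB97M-V/def2-TZVP//B3LYP-D3(BJ)/def2-SVP in the gas phase.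

What does free energy make of the same saddle point? The climb comes out as a barrier that comes to 36.5 kcal/mol in free energy (harmonic, 1 atm) above the separated molecules at ωB97M-V/def2-TZVP//B3LYP-D3(BJ)/def2-SVP in the gas phase. The treatment of the low modes is the next choice, and it yields a barrier that comes to 36.3 kcal/mol in free energy (low modes after Grimme, 1 atm) above the separated molecules at ωB97M-V/def2-TZVP//B3LYP-D3(BJ)/def2-SVP in the gas phase.

What remains is the standard state. For dissolved molecules the standard state is a reference concentration of each species, unit molarity, where a gas takes a reference pressure. With the harmonic modes, that choice gives a barrier that comes to 34.6 kcal/mol in free energy (harmonic, 1 M) above the separated molecules at ωB97M-V/def2-TZVP//B3LYP-D3(BJ)/def2-SVP in the gas phase. With the Grimme treatment, it gives a barrier that comes to 34.4 kcal/mol in free energy (low modes after Grimme, 1 M) above the separated molecules at ωB97M-V/def2-TZVP//B3LYP-D3(BJ)/def2-SVP in the gas phase.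

Does the electronic barrier depend on the level when the geometries stay as they are? The barrier in electronic energy above the separated molecules in the gas phase, always with the saddle point and the minima on both sides as optimised at B3LYP-D3(BJ)/def2-SVP, comes to 17.4 kcal/mol at B3LYP-D3(BJ)/def2-SVP, 16.6 kcal/mol at B3LYP-D3(BJ)/6-31G(d), 18.0 kcal/mol at M06-2X/6-31G(d) and 20.3 kcal/mol at ωB97M-V/def2-TZVP. Set against B3LYP-D3(BJ)/def2-SVP, B3LYP-D3(BJ)/6-31G(d)//B3LYP-D3(BJ)/def2-SVP moves the barrier, counted from the separated molecules, by 0.8 kcal/mol: the two values count as about the same; both barriers are in electronic energy in the gas phase. Set against B3LYP-D3(BJ)/def2-SVP, M06-2X/6-31G(d)//B3LYP-D3(BJ)/def2-SVP moves the barrier, counted from the separated molecules, by 0.6 kcal/mol: the two values count as about the same; both barriers are in electronic energy in the gas phase.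

And what does a continuum around the molecules do to the electronic barrier? Toluene comes in two models. Going from the gas phase to a conductor-like polarizable continuum model of toluene at B3LYP-D3(BJ)/def2-SVP, in electronic energy, raises the barrier, counted from the separated molecules, by 3.1 kcal/mol. Going from the gas phase to the SMD (solvation model based on density) continuum model of toluene at B3LYP-D3(BJ)/def2-SVP, in electronic energy, raises the barrier, counted from the separated molecules, by 3.4 kcal/mol. Acetonitrile also comes in two models. Going from the gas phase to a conductor-like polarizable continuum model of acetonitrile at B3LYP-D3(BJ)/def2-SVP, in electronic energy, raises the barrier, counted from the separated molecules, by 5.8 kcal/mol. Going from the gas phase to the SMD (solvation model based on density) continuum model of acetonitrile at B3LYP-D3(BJ)/def2-SVP, in electronic energy, raises the barrier, counted from the separated molecules, by 5.5 kcal/mol.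

Where does the step lead?

The step has a reaction energy of 25.4 kcal/mol in electronic energy between the minima at the two ends of the path at B3LYP-D3(BJ)/def2-SVP in the gas phase.

It has a reaction energy of 18.5 kcal/mol in electronic energy between the minima at the two ends of the path at ωB97M-V/def2-TZVP//B3LYP-D3(BJ)/def2-SVP in the gas phase.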